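Look at the reaction as drawn, `Fc1ccccc1[CH2:2][C:4][Cl:3]>>Fc1ccccc1/[CH:2]=[CH:4]\[Cl:3]`, and ask what sits at the reacting atoms. You find a methylene carbon, C2, bonded to a benzene ring and to C4, and you find chlorine, Cl3, on C4. As drawn, from left to right, this step is a 1,2-shift of hydrogen in a singlet carbene. Where is the carbene centre? It is C4: in the reactant it has two bonds, one to C2 and one to Cl3, and it bears no hydrogen. What about the ring? Its fluorine stands on the ring carbon next to the one bonded to C2. Now count the hydrogens at C2: you find two, and H2 is one of them. What is the molecule on the right? It is an alkene with C2 and C4 as its double-bonded carbons. C2 bears the ring and one hydrogen; C4 bears Cl3 and the former H2; the ring and Cl3 stand cis across the double bond as drawn. Which bonds change? The bond H2-C4 is new on the product side, and H2-C2 is gone: H2 passes from C2 to C4. C2-C4 rises to a double bond. The geometries come from B3LYP-D3(BJ)/def2-SVP and stay the same at both levels; electronic energies in the gas phase are used throughout; by reaction energy is meant the difference between the reactant and the product, each at its lowest located minimum. At M06-2X/def2-TZVP this step's reaction energy is -61.4 kcal/mol; at ωB97M-V/def2-TZVP it is -58.2 kcal/mol: the reaction energy shifts by +3.2 kcal/mol. Among the 117 steps counted for this class, the median shift is +2.5 kcal/mol and eight of ten fall between +1.8 kcal/mol and +3.1 kcal/mol; this step is among those counted and lies over that span. On a further step of the class, its reaction energy at M06-2X/def2-TZVP plus 2.5 kcal/mol stands for the one at ωB97M-V/def2-TZVP, with a margin of 0.7 kcal/mol, as far as that span reaches from the median; it is the shift's spread that the margin measures: how near either level comes to the true value is another matter. For this step the rule yields -61.4 kcal/mol plus 2.5 kcal/mol, that is -58.9 kcal/mol; the value computed at ωB97M-V/def2-TZVP is -58.2 kcal/mol, a gap of 0.7 kcal/mol, inside the margin; since the margin is the span's longer side, a step beyond the end nearer the median can still lie inside it.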